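`CC(C)/[CH:7]=[S+:8]/[O-:9].C[C:2](c1ncco1)=[CH2:6]`

Five atoms make up the ring of reacting atoms at the saddle point, C7, S8, O9, C6 and C2, in this step: `CC(C)/[CH:7]=[S+:8]/[O-:9].C[C:2](c1ncco1)=[CH2:6]>>CC(C)[C@H:7]1[S:8][O:9][CH2:6][C@:2]1(C)c1ncco1`. As drawn, from left to right, this step is a 1,3-dipolar cycloaddition of a sulfine (a thiocarbonyl oxide) to an alkene. The transition state is endo. Endo and exo go by the alkene's methyl group here, and not by its aryl group.

Notes on the drawn structures. C7 carries the isopropyl group and one hydrogen, and it is double-bonded to S8. S8 has the formal plus charge, and O9, bonded to S8, has the formal minus charge. In the other reactant, C6 is a methylene end, double-bonded to C2, and C2 carries a methyl group and the oxazole ring. Two bonds form: C7-C2 and O9-C6. C7-S8 drops to a single bond, and C2-C6 drops to a single bond. S8-O9 is drawn single on both sides. In the product, C2 has four carbon neighbours: C7, C6, the methyl carbon and a carbon of the oxazole ring. S8 is left bonded to C7 and O9.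

The saddle point and the minima on both sides were optimised at B3LYP-D3(BJ)/def2-SVP. The other two levels, B3LYP/def2-SVP and ωB97X-D/def2-TZVP, are single points on those geometries. Open questions for my later self: what does moving to each of those levels do to the barrier? How high is the barrier at each level? How much energy separates the two sides of the step?

The convention for everything below: barriers are counted from the separated molecules; unless something else is named they are given in electronic energy, in the gas phase, at B3LYP-D3(BJ)/def2-SVP.

Shifts come first, starting with the level that keeps the basis set of the geometry. In electronic energy in the gas phase, the change from B3LYP-D3(BJ)/def2-SVP to B3LYP/def2-SVP//B3LYP-D3(BJ)/def2-SVP raises the barrier, counted from the separated molecules, by 12.2 kcal/mol. Next is the level with a different functional and a different basis set. In electronic energy in the gas phase, the change from B3LYP-D3(BJ)/def2-SVP to ωB97X-D/def2-TZVP//B3LYP-D3(BJ)/def2-SVP raises the barrier, counted from the separated molecules, by 15.2 kcal/mol.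

Now the barriers themselves, in the same order of levels. The optimised saddle point has a 7.4 kcal/mol barrier in electronic energy above the separated molecules at B3LYP-D3(BJ)/def2-SVP in the gas phase. Then comes a 19.6 kcal/mol barrier in electronic energy above the separated molecules at B3LYP/def2-SVP//B3LYP-D3(BJ)/def2-SVP in the gas phase. Last comes a 22.6 kcal/mol barrier in electronic energy above the separated molecules at ωB97X-D/def2-TZVP//B3LYP-D3(BJ)/def2-SVP in the gas phase.

That leaves the two ends of the step, `CC(C)/C=[S+]/[O-]` with `C=C(C)c1ncco1` on one side and `CC(C)[C@H]1SOC[C@]1(C)c1ncco1` on the other. The calculation has a reaction energy of -38.9 kcal/mol in electronic energy between the separate, relaxed molecules of the two sides at B3LYP-D3(BJ)/def2-SVP in the gas phase. Then comes a reaction energy of -27.2 kcal/mol in electronic energy between the separate, relaxed molecules of the two sides at B3LYP/def2-SVP//B3LYP-D3(BJ)/def2-SVP in the gas phase. Last comes a reaction energy of -27.0 kcal/mol in electronic energy between the separate, relaxed molecules of the two sides at ωB97X-D/def2-TZVP//B3LYP-D3(BJ)/def2-SVP in the gas phase.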